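Which bonds have to be made and broken in `CC(=O)OC[C@:1]1(c2ccccc2)[CH2:3][C:4](=O)[O:5]1>>CC(=O)OC[C:1](c1ccccc1)=[CH2:3].O=[C:4]=[O:5]`? The reactant carries a four-membered ring. Going round it, C1 is bonded to C3, C3 to C4, C4 to O5, and O5 back to C1. C1 also bears a phenyl ring and an acetoxymethyl group, and C4 bears a carbonyl oxygen outside the ring. C3-C4 breaks, and C1-O5 breaks. On the side of what is made, C3-C1 rises to a double bond, and O5-C4 rises to a double bond. The step drawn here, read from left to right, is a loss of carbon dioxide from a beta-lactone ([2+2] cycloreversion to an alkene).

Before any energy can mean anything, a sceptic asks where the structures came from. The saddle point and the minima on both sides were optimised at B3LYP-D3(BJ)/def2-SVP, and every other level here is a single point on those structures. Three questions stay open. How high is the saddle point? What does each of the other levels give for it? And where do the separate products lie?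

Barriers are counted from the reactant at its lowest located minimum; unless something else is named they are given in electronic energy, in the gas phase, at B3LYP-D3(BJ)/def2-SVP. For the climb to the saddle point, the calculation gives a 33.9 kcal/mol barrier in electronic energy above the reactant at its lowest located minimum at B3LYP-D3(BJ)/def2-SVP in the gas phase. What has to be known next is the figure from each of the other two calculations. The first of them yields a 34.8 kcal/mol barrier in electronic energy above the reactant at its lowest located minimum at B3LYP/def2-SVP//B3LYP-D3(BJ)/def2-SVP in the gas phase. The second, in another basis set, brings a 34.0 kcal/mol barrier in electronic energy above the reactant at its lowest located minimum at B3LYP/6-31G(d)//B3LYP-D3(BJ)/def2-SVP in the gas phase.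

Now the other end of the step, with `C=C(COC(C)=O)c1ccccc1` and `O=C=O` as the products. For the loss of carbon dioxide, the computed result is a -8.4 kcal/mol reaction energy in electronic energy between the separate, relaxed molecules of the two sides at B3LYP-D3(BJ)/def2-SVP in the gas phase. The first single point yields a -13.6 kcal/mol reaction energy in electronic energy between the separate, relaxed molecules of the two sides at B3LYP/def2-SVP//B3LYP-D3(BJ)/def2-SVP in the gas phase. The second brings a -12.1 kcal/mol reaction energy in electronic energy between the separate, relaxed molecules of the two sides at B3LYP/6-31G(d)//B3LYP-D3(BJ)/def2-SVP in the gas phase.

One question remains: how far does each barrier lie from the one at the level of the optimisation? For the level that shares its basis set, going from B3LYP-D3(BJ)/def2-SVP to B3LYP/def2-SVP//B3LYP-D3(BJ)/def2-SVP, in electronic energy in the gas phase, moves the barrier, counted from the reactant at its lowest located minimum, by 0.9 kcal/mol, which counts as about the same. For the second single point, going from B3LYP-D3(BJ)/def2-SVP to B3LYP/6-31G(d)//B3LYP-D3(BJ)/def2-SVP, in electronic energy in the gas phase, moves the barrier, counted from the reactant at its lowest located minimum, by 0.1 kcal/mol, which counts as about the same.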